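Which bonds have to be made and broken? Take the step as drawn, `N#C[C:1]1=[C:8](C2OCCO2)[C@H:6]2O[C@@H:4]1[CH:5]=[CH:2]2>>N#C[C:1]#[C:8]C1OCCO1.o1[cH:6][cH:2][cH:5][cH:4]1`, and you can read it off: C6-C8 and C4-C1 break, and the list of drawn changes in connection stops there. The step drawn here, read from left to right, is a retro-Diels-Alder loss of an alkyne from a 7-oxanorbornadiene to a furan.

Now read the reactant with me. A six-membered carbon ring runs through C1, C8, C6, C2, C5 and C4, and a single oxygen atom bridges C6 and C4. C1 carries the cyano group. C8 carries a five-membered ring with two oxygen atoms. C1 and C8 share one ring double bond, and C5 and C2 share a second one.

Cut C6-C8 and C4-C1 and two molecules separate. One is the chain that keeps the cyano group on C1 and the two-oxygen ring on C8. The other is a five-membered ring: count the bridging oxygen and the four carbons C6, C2, C5 and C4, and you have five atoms. That oxygen stays bonded to C6 and C4 on both sides of the arrow. In the drawn products, C1-C8 rises to a triple bond, C6-C2 and C5-C4 rise to double bonds, and C2-C5 drops to a single bond.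

So the drawing tells you what goes, and what you still need is the way the path runs. Two conventions come with it. Energies are given in electronic energy at B3LYP-D3(BJ)/def2-SVP in the gas phase, unless something else is named, and a barrier is counted from the minimum at the reactant end of the path. The bond orders are of Wiberg's kind, in the IAO basis.

Look at C6-C8 and C4-C1 on the computed path. 4% into the stretch of the path in which the bonds change, the electronic energy at B3LYP-D3(BJ)/def2-SVP in the gas phase stands at 9.8 kcal/mol above the minimum at the reactant end of the path; C6-C8 is 1.58 Å long (bond order 0.91), C4-C1 is 1.74 Å long (0.83).

Do C6-C8 and C4-C1 break together, or one after the other? Along the path C6-C8 lags behind C4-C1. At what point of the stretch does each of them reach the middle of its change? C4-C1 reaches half of its change at 32% of the stretch of the path in which the bonds change. C6-C8 reaches half of its change at 52% of that stretch.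

Where does the transition state lie? The transition state lies at 51% of that stretch. And how far have the two bonds come there, counted in bond order? The two breaking bonds have made 61% of their change in bond order at the transition state, on average: by that measure (under 40% early, over 60% late) it is late; where it lies on the way, in per cent of the stretch, is another measure.

How high is the barrier? The calculation gives a barrier in electronic energy above the minimum at the reactant end of the path at B3LYP-D3(BJ)/def2-SVP in the gas phase that comes to 30.9 kcal/mol. Beside it stands a barrier in electronic energy above the minimum at the reactant end of the path at ωB97M-V/def2-TZVP//B3LYP-D3(BJ)/def2-SVP in the gas phase that comes to 39.6 kcal/mol.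

Now read C6-C8 and C4-C1 again. 50% into the stretch of the path in which the bonds change, the electronic energy at B3LYP-D3(BJ)/def2-SVP in the gas phase stands at 30.9 kcal/mol above the minimum at the reactant end of the path; C6-C8 is 1.90 Å long (bond order 0.52), C4-C1 is 2.46 Å long (0.25). The point at 50% of that stretch is not the path's end: its energy stands 19.4 kcal/mol above the minimum at the product end of the path. The step as a whole carries an 11.5 kcal/mol reaction energy in electronic energy between the minima at the two ends of the path at B3LYP-D3(BJ)/def2-SVP in the gas phase.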